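The bonds to be made and broken lie between the labelled atoms of `COC(=O)[C@H:2]1[CH2:4][C:8](=O)[O:7]1>>COC(=O)[CH:2]=[CH2:4].O=[C:8]=[O:7]`. The step drawn here, read from left to right, is a loss of carbon dioxide from a beta-lactone ([2+2] cycloreversion to an alkene). The reactant is a methyl ester whose ester carbon is attached to C2 of a four-membered ring. That ring runs through C2, C4, C8 and O7, with O7 closing back onto C2, and so holds three carbons and one oxygen. C2 is a stereocentre, drawn with a defined configuration, and carries one hydrogen, the methoxycarbonyl group and the ring neighbours C4 and O7. C4 is a methylene group, bonded to C2 and C8. C8 is the carbonyl carbon of the lactone: it has a double bond to an oxygen outside the ring and single bonds to C4 and O7. O7 is the ring oxygen, with single bonds to C8 and C2. The methyl ester group outside the ring carries no label, and none of its bonds changes.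

Two ring bonds break: C4-C8, a carbon-carbon bond, and C2-O7, a carbon-oxygen bond. These are opposite sides of the ring, so the ring separates into two pieces, one holding C2 and C4, the other C8 and O7. No bond forms between atoms that are unbonded in the reactant. The two other ring bonds stay in place: C4-C2 rises to a double bond, and O7-C8 rises to a double bond. The piece with C2 and C4 is methyl acrylate, in which C2 bears one hydrogen and the ester group and C4 is a terminal methylene group. The other piece is carbon dioxide, whose carbon C8 bears two double bonds to oxygen, one of them to O7. Neither product has a stereocentre.

B3LYP-D3(BJ)/def2-SVP for energies, geometries and harmonic frequencies alike, an ideal gas at 298.15 K and 1 atm; in this class one molecule passes through the saddle point, and barriers count from the reactant at its lowest located minimum. From electronic to Gibbs free energy a barrier adds three changes: zero-point energy, thermal enthalpy, and entropy times minus the temperature. This reaction's barrier: 39.0 kcal/mol in electronic energy, 36.1 kcal/mol in free energy; the correction is -2.9 kcal/mol. By itself the entropy term is -0.6 kcal/mol: on one molecule's way to the saddle point, translation and nearly all rotation stay as they were. 170 reactions of the class are counted: their median correction is -2.9 kcal/mol, and four of five run from -3.4 kcal/mol to -2.3 kcal/mol; here it lies inside that range. Among these reactions a correction of -2.9 kcal/mol brought the electronic barrier to the one in free energy, within a margin of 0.6 kcal/mol, in at least four cases in five. 39.0 kcal/mol less 2.9 kcal/mol leaves 36.1 kcal/mol; computed: 36.1 kcal/mol; the gap, 0.0 kcal/mol, lies inside the margin.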